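A hydrogen sits on each end of the three-atom chain `[CH:7]#[N+:3][NH-:8]`: one on C7, which a triple bond joins to the positively charged N3, and one on N8, which carries the negative charge. The second reactant, `O=[N+]([O-])c1ccc(C[C:6]#[CH:1])cc1`, has a carbon-carbon triple bond at the end of its chain: C1 bears a hydrogen, and C6 bears a methylene group. That methylene carbon stands between C6 and a benzene ring, and the nitro group sits para to it on the ring, so neither the benzene ring nor the nitro group is attached directly to a reacting atom. The reaction as drawn is `[CH:7]#[N+:3][NH-:8].O=[N+]([O-])c1ccc(C[C:6]#[CH:1])cc1>>O=[N+]([O-])c1ccc(C[c:6]2[nH:8][n:3][cH:7][cH:1]2)cc1`. As drawn, from left to right, this step is a 1,3-dipolar cycloaddition of a nitrile imine to an alkyne. Two bonds form in this step: C7-C1 joins the two hydrogen-bearing carbons, and N8-C6 joins the hydrogen-bearing nitrogen to the methylene-bearing carbon. At the saddle point the reacting atoms form a ring of five atoms. The product, `O=[N+]([O-])c1ccc(C[c:6]2[nH:8][n:3][cH:7][cH:1]2)cc1`, contains a five-membered ring with two adjacent nitrogens, N3 and N8. C7-N3 and C1-C6, both drawn as triple bonds in the reactants, are ring bonds in the product, and N3-N8 is a ring bond there as well. The formal charges drawn on N3 and N8 are absent from the product ring. The zero of every barrier is the separated molecules; all barriers rest on electronic energies from B3LYP-D3(BJ)/def2-SVP; the structures are the gas-phase ones throughout, and a solvent model is laid on them in single-point calculations. From the gas phase to a conductor-like polarizable continuum model of toluene this step's barrier goes from 4.1 kcal/mol to 5.8 kcal/mol; that makes a shift of +1.7 kcal/mol. With 341 steps of this class counted, the shifts centre on a median of +1.2 kcal/mol, with eight of ten inside +0.8 kcal/mol to +1.7 kcal/mol; this step, itself counted, lies at the upper edge of that span. Turning to a further step of this class, add 1.2 kcal/mol to its barrier in the gas phase to estimate the one in the conductor-like model of toluene, in most cases within 0.5 kcal/mol, the span's greatest distance from the median; the margin tells how well the one medium's barrier can stand in for the other's, nothing on the continuum model's accuracy. Carried out on this step, the rule gives 4.1 kcal/mol plus 1.2 kcal/mol, that is 5.3 kcal/mol; the calculation in the conductor-like model of toluene gives 5.8 kcal/mol; the gap, 0.5 kcal/mol, lies inside the margin; the barrier in the gas phase, left as it is, lies 1.7 kcal/mol from the value computed in the conductor-like model of toluene.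

How often such an estimate holds was counted on some computed cases of the class; for further cases it may hold less often.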